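Seeing `C[C:2]#[N+:8][CH2-:1].COC(=O)O[CH:6]=[C:4](C)C>>COC(=O)O[C@H:6]1[CH2:1][N:8]=[C:2](C)[C:4]1(C)C`, the forecaster reasoned that the carbanion carbon C1 should be strongly nucleophilic and that the nitrilium carbon C2 should be electrophilic, a polarity that is probably mistaken, since the nitrilium carbon is usually the more nucleophilic end of a simple nitrile ylide. The step drawn here, read from left to right, is a 1,3-dipolar cycloaddition of a nitrile ylide to an alkene. Partner A is `[CH2-:1][N+:8]#[C:2]C`, which bears C1, C2 and N8, and partner B is `COC(=O)O[CH:6]=[C:4](C)C`, which bears C4 and C6. The bonds that must form are C1-C6 and C2-C4.

How high should the climb be? From its picture of the ylide, the forecaster judged that the ends of the two partners were matched in polarity. It reasoned that the oxygen-bearing C6 would be the electrophilic end of partner B and that the methyl-bearing C4 would be its nucleophilic end. The forecaster argued that nitrile ylides were among the most reactive dipoles, and it thought that an electron-rich alkene would offset only part of that reactivity. It therefore expected the climb from the weakly bound complex to be easy.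

How long should the two new bonds be at the saddle point? The forecaster reasoned that C1-C6 should be the shorter bond because it joined what the forecaster had taken, probably wrongly, for the most nucleophilic atom of partner A to the less substituted carbon of the alkene. It expected C2-C4 to stay long because C4 would become a quaternary centre flanked by two methyl groups.

Where on the path should the saddle point lie? The forecaster reasoned that two new sigma bonds and a cyclic imine made from a high-energy ylide would make the step strongly exothermic. It concluded that the transition state should resemble the reactants and should be early.

Now the two new bonds in the calculation. The optimised saddle point has C2-C4 at 2.38 Å at the transition state. The forecast of 2.80 Å for C2-C4 was 0.42 Å too long. The other forming bond stands at C1-C6 at 2.48 Å. The forecast of 2.20 Å for C1-C6 was 0.28 Å too short. The closed ring has C2-C4 at 1.54 Å at the product end of the path and C1-C6 at 1.54 Å.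

Next comes the look of the saddle point. Bond orders are Wiberg bond orders in the IAO basis and charges are IAO charges, at B3LYP-D3(BJ)/def2-SVP. The calculation assigns a bond order of 0.23 for C2-C4 at the transition state and a bond order of 0.24 for C1-C6. Elsewhere in the structure stand a bond order of 1.58 for C4-C6 and a bond order of 1.43 for C1-N8. On average the two forming bonds stand at 24% of their change in bond order. The blind forecast that the transition state would be early holds: the saddle point is early.

What kind of path leads there? The path has a single stage, and along the path C1-C6 and C2-C4 change together.

Where does charge go by the saddle point? Partner A has given up 0.11 e of charge at the transition state, and partner B has taken up 0.11 e of charge at the transition state. The frontier orbitals of the separate partners stand beside this: the gap from the HOMO of partner A to the LUMO of partner B at B3LYP-D3(BJ)/def2-SVP, 5.6 eV, is smaller than the gap from the HOMO of partner B to the LUMO of partner A at B3LYP-D3(BJ)/def2-SVP, 6.2 eV.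

The energy of the step remains. What follows is electronic energy with zero-point energy at ωB97M-V/def2-TZVP on geometries from B3LYP-D3(BJ)/def2-SVP in the gas phase, with each barrier counted from the complex of the two partners, wherever nothing else is named. Across the whole step the calculation gives a -67.9 kcal/mol reaction energy at ωB97M-V/def2-TZVP//B3LYP-D3(BJ)/def2-SVP in the gas phase, in electronic energy with zero-point energy, between the minima at the two ends of the path. The climb to the saddle point comes out as a 13.9 kcal/mol barrier at ωB97M-V/def2-TZVP//B3LYP-D3(BJ)/def2-SVP in the gas phase, in electronic energy with zero-point energy, above the complex of the two partners. The blind forecast of 10.0 kcal/mol for the barrier in electronic energy with zero-point energy above the complex of the two partners at ωB97M-V/def2-TZVP//B3LYP-D3(BJ)/def2-SVP in the gas phase was 3.9 kcal/mol too low.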